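`C/[CH:3]=[CH:9]\C.[CH2:2]1[O:6][O:4]1`

A methyl group and a hydrogen sit on C3, and a methyl group and a hydrogen sit on C9, the two carbons of the double bond; the ring partner has just two hydrogens on C2, next to its two oxygens, O4 and O6. What exactly is drawn? `C/[CH:3]=[CH:9]\C.[CH2:2]1[O:6][O:4]1>>C[C@H:3]1[C@@H:9](C)[O:6]1.[CH2:2]=[O:4]` As drawn, from left to right, this step is an epoxidation of an alkene by a dioxirane.

What has to change? Comparing the two sides, C3-O6 and C9-O6 form, while O6-O4 and O6-C2 break. C3-C9 drops to a single bond and O4-C2 rises to a double bond. O6 ends up bridging C3 and C9 in a new three-membered ring.

What could one foresee from these structures alone? The forecaster reasoned that the two methyl groups would donate electron density to the double bond. That should make the alkene a better nucleophile toward the electrophilic peroxide oxygen. The forecaster expected the barrier to sit lower than for an unsubstituted alkene. It judged that a dioxirane with only hydrogens on C2 should be especially reactive. The forecaster also expected the step to run strongly downhill. It reasoned that a weak oxygen-oxygen bond would give way to a carbon-oxygen double bond, one of the strongest bonds available.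

A sceptic wants to know what any energy is measured against before trusting it. Unless something else is named, an energy here is an electronic energy at ωB97M-V/def2-TZVP on geometries from B3LYP-D3(BJ)/def2-SVP in the gas phase and a barrier is counted from the separated molecules.

How high is the saddle point, then? The calculation arrives at a 17.5 kcal/mol barrier above the separated molecules, in electronic energy at ωB97M-V/def2-TZVP//B3LYP-D3(BJ)/def2-SVP in the gas phase. On this height, the blind forecast of 13.0 kcal/mol for the barrier in electronic energy above the separated molecules at ωB97M-V/def2-TZVP//B3LYP-D3(BJ)/def2-SVP in the gas phase lies 4.5 kcal/mol under the calculated value.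

Is a bare electronic energy the whole answer? Zero-point energy is the vibrational energy that a molecule keeps even at absolute zero. With that term included, the step shows a 17.8 kcal/mol barrier above the separated molecules, in electronic energy with zero-point energy at ωB97M-V/def2-TZVP//B3LYP-D3(BJ)/def2-SVP in the gas phase.

Enthalpy is the next kind to ask about, and here the step has a 17.7 kcal/mol barrier above the separated molecules, in enthalpy at ωB97M-V/def2-TZVP//B3LYP-D3(BJ)/def2-SVP in the gas phase.

What of free energy? The harmonic treatment brings a 27.9 kcal/mol barrier above the separated molecules, in free energy (harmonic, 1 atm) at ωB97M-V/def2-TZVP//B3LYP-D3(BJ)/def2-SVP in the gas phase. How large is that step from the bare electronic value? Going from electronic energy to free energy (harmonic, 1 atm) at B3LYP-D3(BJ)/def2-SVP in the gas phase raises the barrier, counted from the separated molecules, by 10.4 kcal/mol.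

Do the low modes need separate care? Treated after Grimme, they leave a 28.3 kcal/mol barrier above the separated molecules, in free energy (low modes after Grimme, 1 atm) at ωB97M-V/def2-TZVP//B3LYP-D3(BJ)/def2-SVP in the gas phase.

The standard state is the remaining question. The harmonic figure becomes a 26.0 kcal/mol barrier above the separated molecules, in free energy (harmonic, 1 M) at ωB97M-V/def2-TZVP//B3LYP-D3(BJ)/def2-SVP in the gas phase. The Grimme figure becomes a 26.4 kcal/mol barrier above the separated molecules, in free energy (low modes after Grimme, 1 M) at ωB97M-V/def2-TZVP//B3LYP-D3(BJ)/def2-SVP in the gas phase.

Where does the step lead? The path has a reaction energy that comes to -60.0 kcal/mol between the minima at the two ends of the path, in electronic energy at ωB97M-V/def2-TZVP//B3LYP-D3(BJ)/def2-SVP in the gas phase. The same path shows a reaction energy that comes to -61.5 kcal/mol between the minima at the two ends of the path, in electronic energy at B3LYP-D3(BJ)/def2-SVP in the gas phase. The two sides have a reaction energy that comes to -57.9 kcal/mol between the separate, relaxed molecules of the two sides, in electronic energy at ωB97M-V/def2-TZVP//B3LYP-D3(BJ)/def2-SVP in the gas phase. The blind forecast of -63.0 kcal/mol for the reaction energy in electronic energy between the separate, relaxed molecules of the two sides at ωB97M-V/def2-TZVP//B3LYP-D3(BJ)/def2-SVP in the gas phase lies 5.1 kcal/mol under the calculated value.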